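`N#CC[N:1]=[N+:2]=[N-:5].Fc1c(F)c(F)c([C:8]#[CH:4])c(F)c1F`

What sits on the reacting atoms? N1 of the azide carries a methylene bearing a cyano group. C8 of the alkyne carries a pentafluorophenyl ring, and C4 keeps its hydrogen. The step as drawn is `N#CC[N:1]=[N+:2]=[N-:5].Fc1c(F)c(F)c([C:8]#[CH:4])c(F)c1F>>N#CC[n:1]1[n:2][n:5][c:8](-c2c(F)c(F)c(F)c(F)c2F)[cH:4]1`. The step drawn here, read from left to right, is a 1,3-dipolar cycloaddition of an azide to an alkyne. N1-C4 and N5-C8 are the two new bonds, and they close a ring of five atoms.

What can be said about the barrier before any calculation? The forecaster expected the cyano group to lower the filled orbitals of the azide. It expected the fluorinated ring to lower the empty orbital of the alkyne. The forecaster reasoned that the azide would then donate into the alkyne. The forecaster expected the electron-poor alkyne to ease the barrier somewhat but not dramatically. And the energy of the whole step? The forecaster reasoned that two pi bonds would become two new sigma bonds. It expected the gain of the five-membered ring to add to that, and the aryl conjugation kept in the product should add a little more. It expected a strongly exothermic step in electronic energy.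

What has to be fixed before a number means anything? Here the level is ωB97M-V/def2-TZVP//B3LYP-D3(BJ)/def2-SVP in the gas phase, energies are told in electronic energy and a barrier is measured from the separated molecules, save where something else is named. How high is the saddle point, then? The calculation gives a barrier of 19.3 kcal/mol at ωB97M-V/def2-TZVP//B3LYP-D3(BJ)/def2-SVP in the gas phase, in electronic energy, above the separated molecules. The blind forecast of 18.0 kcal/mol for the barrier in electronic energy above the separated molecules at ωB97M-V/def2-TZVP//B3LYP-D3(BJ)/def2-SVP in the gas phase was 1.3 kcal/mol too low, which counts as a hit.

But high above what? A second count of the same saddle point yields a barrier of 25.0 kcal/mol at ωB97M-V/def2-TZVP//B3LYP-D3(BJ)/def2-SVP in the gas phase, in electronic energy, above the complex of the two partners. How far apart do the two zeros lie? Counted from the complex of the two partners the barrier in electronic energy at B3LYP-D3(BJ)/def2-SVP in the gas phase is 8.4 kcal/mol higher than counted from the separated molecules. The depth of the complex is no sharp number here: in a double-zeta basis close partners borrow each other's basis functions, and that lowers both the complex and the transition state by a few kcal/mol against the separated molecules.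

What happens when the geometries stay fixed and only the method changes? On the geometries optimised at B3LYP-D3(BJ)/def2-SVP, the saddle point's and those of the minima on both sides, the barrier in electronic energy above the separated molecules in the gas phase comes to 13.9 kcal/mol at B3LYP-D3(BJ)/def2-SVP, 13.7 kcal/mol at PBE0-D3(BJ)/def2-SVP, 17.0 kcal/mol at PBE0-D3(BJ)/def2-TZVP and 19.3 kcal/mol at ωB97M-V/def2-TZVP. Each value deserves a check against the level of the geometries themselves. From B3LYP-D3(BJ)/def2-SVP to PBE0-D3(BJ)/def2-SVP//B3LYP-D3(BJ)/def2-SVP the barrier, counted from the separated molecules, moves by 0.2 kcal/mol: the two values count as about the same; both barriers are in electronic energy in the gas phase. From B3LYP-D3(BJ)/def2-SVP to PBE0-D3(BJ)/def2-TZVP//B3LYP-D3(BJ)/def2-SVP the barrier, counted from the separated molecules, rises by 3.1 kcal/mol; both barriers are in electronic energy in the gas phase.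

Does a continuum around the molecules move the saddle point? Two models test one solvent. At B3LYP-D3(BJ)/def2-SVP, in electronic energy, a conductor-like polarizable continuum model of acetonitrile in place of the gas phase moves the barrier, counted from the separated molecules, by 0.9 kcal/mol: the two values count as about the same. At B3LYP-D3(BJ)/def2-SVP, in electronic energy, the SMD (solvation model based on density) continuum model of acetonitrile in place of the gas phase moves the barrier, counted from the separated molecules, by 0.5 kcal/mol: the two values count as about the same. The same two models then test a second solvent. At B3LYP-D3(BJ)/def2-SVP, in electronic energy, a conductor-like polarizable continuum model of toluene in place of the gas phase moves the barrier, counted from the separated molecules, by 0.6 kcal/mol: the two values count as about the same. At B3LYP-D3(BJ)/def2-SVP, in electronic energy, the SMD (solvation model based on density) continuum model of toluene in place of the gas phase moves the barrier, counted from the separated molecules, by 0.8 kcal/mol: the two values count as about the same.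

Where does the step lead? The path has a -67.3 kcal/mol reaction energy at ωB97M-V/def2-TZVP//B3LYP-D3(BJ)/def2-SVP in the gas phase, in electronic energy, between the minima at the two ends of the path. The step shows a -65.2 kcal/mol reaction energy at B3LYP-D3(BJ)/def2-SVP in the gas phase, in electronic energy, between the minima at the two ends of the path. The calculation adds a -73.1 kcal/mol reaction energy at ωB97M-V/def2-TZVP//B3LYP-D3(BJ)/def2-SVP in the gas phase, in electronic energy, between the separate, relaxed molecules of the two sides. The blind forecast of -60.0 kcal/mol for the reaction energy in electronic energy between the separate, relaxed molecules of the two sides at ωB97M-V/def2-TZVP//B3LYP-D3(BJ)/def2-SVP in the gas phase was 13.1 kcal/mol too high.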